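The bonds to look at in `C[N:3]1[C:7](=O)[CH2:4][C@:6]1(C)c1cccc(C(F)(F)F)c1>>C[N:3]=[C:7]=O.C[C:6](c1cccc(C(F)(F)F)c1)=[CH2:4]` are C4-C7 and C6-N3, and both of them break. The drawn molecule has a four-membered ring. Around that ring, N3 carries a methyl group, C7 carries the carbonyl oxygen, C4 is a plain methylene, and C6 carries a methyl group and an aryl ring with a trifluoromethyl group on it. Once the two ring bonds are cut, N3-C7 rises to a double bond, and C4-C6 rises to a double bond. C6 is a stereocentre as drawn; in the alkene it no longer is one. The step drawn here, read from left to right, is a [2+2] cycloreversion of a beta-lactam to an alkene and an isocyanate.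

When somebody hands me "the barrier" for a step, I ask three things. How high is the saddle point between the ring and the two fragments? From which structure does the count start? And what happens to the number when the method is swapped while the structures stay as they are?

One convention comes ahead of any number: unless the sentence names something else, read every energy as electronic energy at ωB97M-V/def2-TZVP on geometries from B3LYP-D3(BJ)/def2-SVP in the gas phase and every barrier as measured from the reactant at its lowest located minimum. On that footing, the calculation gives the step a barrier of 51.9 kcal/mol in electronic energy above the reactant at its lowest located minimum at ωB97M-V/def2-TZVP//B3LYP-D3(BJ)/def2-SVP in the gas phase.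

Now the starting point. One molecule goes in, so there is no pair of separated partners to count from. The path does have a reactant end, though, and the minimum there is a starting point of its own. Here the step has a barrier of 51.9 kcal/mol in electronic energy above the minimum at the reactant end of the path at ωB97M-V/def2-TZVP//B3LYP-D3(BJ)/def2-SVP in the gas phase.

Next, keep the structures and swap the method. One set of structures, the saddle point and the minima on both sides as optimised at B3LYP-D3(BJ)/def2-SVP, gives a barrier in electronic energy above the reactant at its lowest located minimum in the gas phase of 46.3 kcal/mol at B3LYP-D3(BJ)/def2-SVP, 42.2 kcal/mol at B3LYP-D3(BJ)/def2-TZVP, 50.9 kcal/mol at M06-2X/def2-TZVP, 57.2 kcal/mol at ωB97X-D/def2-SVP and 51.9 kcal/mol at ωB97M-V/def2-TZVP.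

Which way does the number move with each swap, and by how much, if the level of the geometry serves as the reference? Going from B3LYP-D3(BJ)/def2-SVP to B3LYP-D3(BJ)/def2-TZVP//B3LYP-D3(BJ)/def2-SVP, in electronic energy in the gas phase, lowers the barrier, counted from the reactant at its lowest located minimum, by 4.1 kcal/mol. In the second comparison, going from B3LYP-D3(BJ)/def2-SVP to M06-2X/def2-TZVP//B3LYP-D3(BJ)/def2-SVP, in electronic energy in the gas phase, raises the barrier, counted from the reactant at its lowest located minimum, by 4.6 kcal/mol. In the third, going from B3LYP-D3(BJ)/def2-SVP to ωB97X-D/def2-SVP//B3LYP-D3(BJ)/def2-SVP, in electronic energy in the gas phase, raises the barrier, counted from the reactant at its lowest located minimum, by 10.9 kcal/mol.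

Where does the step lead, once the ring has come apart into `CN=C=O` and `C=C(C)c1cccc(C(F)(F)F)c1`? The step has a reaction energy that comes to 9.8 kcal/mol in electronic energy between the minima at the two ends of the path at B3LYP-D3(BJ)/def2-SVP in the gas phase. It also has a reaction energy that comes to 13.0 kcal/mol in electronic energy between the minima at the two ends of the path at ωB97M-V/def2-TZVP//B3LYP-D3(BJ)/def2-SVP in the gas phase.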